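`CO[C:4](=O)[C@@:1]1(C)[CH:9]=[CH:6][C:3](COC(C)=O)=[CH:5]1`

The ring carbon C1 of `CO[C:4](=O)[C@@:1]1(C)[CH:9]=[CH:6][C:3](COC(C)=O)=[CH:5]1` carries a methyl group and a methyl ester group, bonded through the carbonyl carbon C4. The ring neighbours of C1 are C9 and C5, each bearing one hydrogen, and an acetoxymethyl group stands on C3, between C5 and C6. The ring has five members and two double bonds. The step is drawn as `CO[C:4](=O)[C@@:1]1(C)[CH:9]=[CH:6][C:3](COC(C)=O)=[CH:5]1>>CO[C:4](=O)[C@@H:9]1[C:1](C)=[CH:5][C:3](COC(C)=O)=[CH:6]1`. The step drawn here, read from left to right, is a [1,5]-sigmatropic shift of an acyl group around a cyclopentadiene ring. C4-C9 forms and C4-C1 breaks, which moves the ester group onto C9 and leaves the methyl group on C1. C1-C5 rises to a double bond, as does C6-C3, while C9-C6 and C3-C5 drop to single bonds. How high is the saddle point of this shift? What becomes of that height from one kind of energy to the next? From which minimum is it counted, and what reaction energy closes the step?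

As to the energies, what follows is electronic energy at ωB97M-V/def2-TZVP on geometries from B3LYP-D3(BJ)/def2-SVP in the gas phase wherever nothing else is named, with each barrier counted from the reactant at its lowest located minimum. In the calculation, the shift of the ester group faces a barrier of 29.8 kcal/mol in electronic energy above the reactant at its lowest located minimum at ωB97M-V/def2-TZVP//B3LYP-D3(BJ)/def2-SVP in the gas phase. Zero-point energy is the next term, and with it the shift has a barrier of 28.6 kcal/mol in electronic energy with zero-point energy above the reactant at its lowest located minimum at ωB97M-V/def2-TZVP//B3LYP-D3(BJ)/def2-SVP in the gas phase. Alongside this figure, going from electronic energy to electronic energy with zero-point energy at B3LYP-D3(BJ)/def2-SVP in the gas phase lowers the barrier, counted from the reactant at its lowest located minimum, by 1.2 kcal/mol. Enthalpy gives a barrier of 28.3 kcal/mol in enthalpy above the reactant at its lowest located minimum at ωB97M-V/def2-TZVP//B3LYP-D3(BJ)/def2-SVP in the gas phase. On the same comparison, going from electronic energy to enthalpy at B3LYP-D3(BJ)/def2-SVP in the gas phase lowers the barrier, counted from the reactant at its lowest located minimum, by 1.5 kcal/mol. The harmonic free energy comes out as a barrier of 30.4 kcal/mol in free energy (harmonic, 1 atm) above the reactant at its lowest located minimum at ωB97M-V/def2-TZVP//B3LYP-D3(BJ)/def2-SVP in the gas phase. Going from electronic energy to free energy (harmonic, 1 atm) at B3LYP-D3(BJ)/def2-SVP in the gas phase moves the barrier, counted from the reactant at its lowest located minimum, by 0.6 kcal/mol, which counts as about the same. With the low modes treated after Grimme, the computed value is a barrier of 29.4 kcal/mol in free energy (low modes after Grimme, 1 atm) above the reactant at its lowest located minimum at ωB97M-V/def2-TZVP//B3LYP-D3(BJ)/def2-SVP in the gas phase. Going from electronic energy to free energy (low modes after Grimme, 1 atm) at B3LYP-D3(BJ)/def2-SVP in the gas phase moves the barrier, counted from the reactant at its lowest located minimum, by 0.4 kcal/mol, which counts as about the same. The standard state fixes the reference concentration of each dissolved species, the amount per unit volume at which its free energy is quoted. The molar standard state gives a barrier of 30.4 kcal/mol in free energy (harmonic, 1 M) above the reactant at its lowest located minimum at ωB97M-V/def2-TZVP//B3LYP-D3(BJ)/def2-SVP in the gas phase and a barrier of 29.4 kcal/mol in free energy (low modes after Grimme, 1 M) above the reactant at its lowest located minimum at ωB97M-V/def2-TZVP//B3LYP-D3(BJ)/def2-SVP in the gas phase.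

From where is the barrier counted? The minimum at the reactant end of the path is a starting point of its own, and from it the shift has a barrier of 28.7 kcal/mol in electronic energy above the minimum at the reactant end of the path at ωB97M-V/def2-TZVP//B3LYP-D3(BJ)/def2-SVP in the gas phase.

What lies at the far end of the path? The step has a reaction energy of -3.6 kcal/mol in electronic energy between the minima at the two ends of the path at ωB97M-V/def2-TZVP//B3LYP-D3(BJ)/def2-SVP in the gas phase. The shift shows a reaction energy of -4.7 kcal/mol in electronic energy between the minima at the two ends of the path at B3LYP-D3(BJ)/def2-SVP in the gas phase.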